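What can be read off the drawing before anything is computed? The reaction is `C/[N+:2]([CH2-:7])=[CH:9]/C.c1ccc([C:6]#[CH:8])nc1>>C[N:2]1[CH2:7][CH:8]=[C:6](c2ccccn2)[C@H:9]1C`, with the ylide `C/[N+:2]([CH2-:7])=[CH:9]/C` meeting the alkyne `c1ccc([C:6]#[CH:8])nc1`. In the ylide, N2 carries a methyl group, C9 carries another, and C7 is a bare methylene end. In the alkyne, C8 carries hydrogen and C6 carries the 2-pyridyl group. In the other member the alkyne is `[CH:8]#[C:6]Cl`, with chloro on C6. That group is the one change, and it stands directly on a reacting atom. Two bonds form, C9-C6 and C7-C8, and the product holds a ring of five atoms.

What should such a change do? The forecaster reasoned that the ylide would control the reaction through its high-lying filled orbital. It argued that the 2-pyridyl group would extend the pi system of the alkyne and pull its empty orbital down. It reasoned that chlorine would withdraw only mildly and that its lone pairs would raise the pi system. The 2-pyridyl member was expected to have the lower barrier by a moderate margin, since conjugative acceptance should outweigh the mild inductive effect of chlorine.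

The setting, unless another is named: electronic energy, ωB97M-V/def2-TZVP//B3LYP-D3(BJ)/def2-SVP, the gas phase, with a barrier measured from the separated molecules. On the order of the two barriers, the blind forecast that the 2-pyridyl member would have the lower barrier holds: the barrier in electronic energy above the separated molecules at ωB97M-V/def2-TZVP//B3LYP-D3(BJ)/def2-SVP in the gas phase for the chloro member, 0.5 kcal/mol, is higher than that for the 2-pyridyl member, -1.5 kcal/mol. The blind forecast of 3.0 kcal/mol for the gap by which the 2-pyridyl member would lie below the other, both barriers taken in electronic energy above the separated molecules at ωB97M-V/def2-TZVP//B3LYP-D3(BJ)/def2-SVP in the gas phase, came out 1.0 kcal/mol too large, which counts as a hit.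

How large is the effect of going from chloro to 2-pyridyl? The barrier in electronic energy above the separated molecules at ωB97M-V/def2-TZVP//B3LYP-D3(BJ)/def2-SVP in the gas phase of the 2-pyridyl member lies 2.0 kcal/mol below that of the chloro member.

What has to be known next is what each transition state looks like. The group stands on C6. The bond to ask about next is C9-C6. C9-C6 at the transition state of the 2-pyridyl member, 2.73 Å, is longer than that bond at the transition state of the chloro member, 2.49 Å. What of the other new bond, at the end of the alkyne that bears hydrogen? C7-C8 at the transition state of the chloro member, 2.69 Å, is longer than that bond at the transition state of the 2-pyridyl member, 2.32 Å. And how do the two distances stand to one another within each member? C9-C6 at the transition state of the chloro member, 2.49 Å, is shorter than C7-C8, 2.69 Å. C7-C8 at the transition state of the 2-pyridyl member, 2.32 Å, is shorter than C9-C6, 2.73 Å.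

A distance is only one measure of a forming bond. The bond orders are of Wiberg's kind, in the IAO basis, at B3LYP-D3(BJ)/def2-SVP. How far have the two new bonds come, then? The mean share of their change in bond order that the two forming bonds have made at the transition state of the chloro member, 16%, and that at the transition state of the 2-pyridyl member, 17%, are about the same, and the transition state is early in both members. How evenly do they change? The synchronicity at the transition state of the chloro member, 0.94, is larger than that at the transition state of the 2-pyridyl member, 0.60, and at the transition state of the chloro member, C9-C6 and C7-C8 are about equally far along.

Where does each member end up once the ring is closed? The reaction energy in electronic energy between the separate, relaxed molecules of the two sides at ωB97M-V/def2-TZVP//B3LYP-D3(BJ)/def2-SVP in the gas phase for the 2-pyridyl member, -88.3 kcal/mol, is higher than that for the chloro member, -93.7 kcal/mol.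

Which distance at the transition state goes along with the barrier in this pair?

In this pair the lower barrier in electronic energy above the separated molecules at ωB97M-V/def2-TZVP//B3LYP-D3(BJ)/def2-SVP in the gas phase goes with the shorter C7-C8 distance at the transition state.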